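`COC(=O)[C:4]#[N+:7][N-:3]C.CC[C:8](C)=[CH2:1]`

Exam question: how high is the barrier of this step at the level of its geometry, and what does the same saddle point give at the other levels?

The nitrile imine carries the ester group on C4 and a methyl group on N3, which bears the formal negative charge; N7, between them, bears the formal positive charge and is joined to C4 by a triple bond. The alkene carries a methyl and an ethyl group on C8, while C1 is a bare methylene end. The step as drawn is `COC(=O)[C:4]#[N+:7][N-:3]C.CC[C:8](C)=[CH2:1]>>CC[C@:8]1(C)[N:3](C)[N:7]=[C:4](C(=O)OC)[CH2:1]1`. The step drawn here, read from left to right, is a 1,3-dipolar cycloaddition of a nitrile imine to an alkene. C4-C1 forms, N3-C8 forms, and C1-C8 drops to a single bond. C4-N7, triple as drawn on the left, stands double in the product, which has a five-membered ring. At the saddle point the reacting atoms form a ring of five atoms.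

The saddle point and the minima on both sides were optimised at B3LYP-D3(BJ)/def2-SVP, and every other level is a single point on those geometries. What are the barrier and the reaction energy at the geometry's own level? The setting, unless another is named: electronic energy, B3LYP-D3(BJ)/def2-SVP, the gas phase, with a barrier measured from the separated molecules. The calculation finds a barrier of 2.2 kcal/mol in electronic energy above the separated molecules at B3LYP-D3(BJ)/def2-SVP in the gas phase. Beside it stands a reaction energy of -68.8 kcal/mol in electronic energy between the separate, relaxed molecules of the two sides at B3LYP-D3(BJ)/def2-SVP in the gas phase.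

What do the single points give, taking the basis sets of one level after another? The next level has a barrier of 1.5 kcal/mol in electronic energy above the separated molecules at B3LYP-D3(BJ)/6-31G(d)//B3LYP-D3(BJ)/def2-SVP in the gas phase. The step also has a barrier of 9.3 kcal/mol in electronic energy above the complex of the two partners at B3LYP-D3(BJ)/6-31G(d)//B3LYP-D3(BJ)/def2-SVP in the gas phase. The depth of the complex is no sharp number here: in a double-zeta basis close partners borrow each other's basis functions, and that lowers both the complex and the transition state by a few kcal/mol against the separated molecules. For the whole reaction, the computed value is a reaction energy of -68.8 kcal/mol in electronic energy between the separate, relaxed molecules of the two sides at B3LYP-D3(BJ)/6-31G(d)//B3LYP-D3(BJ)/def2-SVP in the gas phase. From B3LYP-D3(BJ)/def2-SVP to B3LYP-D3(BJ)/6-31G(d)//B3LYP-D3(BJ)/def2-SVP the barrier, counted from the separated molecules, moves by 0.7 kcal/mol: the two values count as about the same; both barriers are in electronic energy in the gas phase.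

Another basis set brings a barrier of 5.6 kcal/mol in electronic energy above the separated molecules at B3LYP-D3(BJ)/def2-TZVP//B3LYP-D3(BJ)/def2-SVP in the gas phase. With it comes a reaction energy of -60.7 kcal/mol in electronic energy between the separate, relaxed molecules of the two sides at B3LYP-D3(BJ)/def2-TZVP//B3LYP-D3(BJ)/def2-SVP in the gas phase. From B3LYP-D3(BJ)/def2-SVP to B3LYP-D3(BJ)/def2-TZVP//B3LYP-D3(BJ)/def2-SVP the barrier, counted from the separated molecules, rises by 3.4 kcal/mol; both barriers are in electronic energy in the gas phase.

What of B3LYP/def2-SVP? Here the saddle point lies at a barrier of 9.8 kcal/mol in electronic energy above the separated molecules at B3LYP/def2-SVP//B3LYP-D3(BJ)/def2-SVP in the gas phase. The two sides are separated by a reaction energy of -59.4 kcal/mol in electronic energy between the separate, relaxed molecules of the two sides at B3LYP/def2-SVP//B3LYP-D3(BJ)/def2-SVP in the gas phase. From B3LYP-D3(BJ)/def2-SVP to B3LYP/def2-SVP//B3LYP-D3(BJ)/def2-SVP the barrier, counted from the separated molecules, rises by 7.6 kcal/mol; both barriers are in electronic energy in the gas phase.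

Two levels remain, and the one with the double-zeta basis comes next. It yields a barrier of 5.6 kcal/mol in electronic energy above the separated molecules at M06-2X/6-31G(d)//B3LYP-D3(BJ)/def2-SVP in the gas phase. The reaction has a reaction energy of -76.5 kcal/mol in electronic energy between the separate, relaxed molecules of the two sides at M06-2X/6-31G(d)//B3LYP-D3(BJ)/def2-SVP in the gas phase. From B3LYP-D3(BJ)/def2-SVP to M06-2X/6-31G(d)//B3LYP-D3(BJ)/def2-SVP the barrier, counted from the separated molecules, rises by 3.4 kcal/mol; both barriers are in electronic energy in the gas phase.

The last level yields a barrier of 7.1 kcal/mol in electronic energy above the separated molecules at M06-2X/6-311+G(d,p)//B3LYP-D3(BJ)/def2-SVP in the gas phase. For the two sides it has a reaction energy of -72.8 kcal/mol in electronic energy between the separate, relaxed molecules of the two sides at M06-2X/6-311+G(d,p)//B3LYP-D3(BJ)/def2-SVP in the gas phase. From B3LYP-D3(BJ)/def2-SVP to M06-2X/6-311+G(d,p)//B3LYP-D3(BJ)/def2-SVP the barrier, counted from the separated molecules, rises by 4.9 kcal/mol; both barriers are in electronic energy in the gas phase.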